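`C/[N+:6]([CH2-:2])=[CH:5]/c1ccc(F)cc1.C[C:7]#[C:3]Br`

Exam question: trace the step below from its two reactants to its product, naming the bonds that change, the place of the transition state and the height of the barrier.

Answer: the bonds change in a ring of five atoms, C2, N6, C5, C7 and C3, and the reaction as drawn is `C/[N+:6]([CH2-:2])=[CH:5]/c1ccc(F)cc1.C[C:7]#[C:3]Br>>C[N:6]1[CH2:2][C:3](Br)=[C:7](C)[C@H:5]1c1ccc(F)cc1`.

As drawn, from left to right, this step is a 1,3-dipolar cycloaddition of an azomethine ylide to an alkyne.

In `[CH2-:2]/[N+:6](C)=[CH:5]\c1ccc(F)cc1`, N6 carries a methyl group and a formal positive charge. It is joined by a single bond to C2, a methylene end with a formal negative charge, and by a double bond to C5, which bears one hydrogen and a para-fluorophenyl group. In `C[C:7]#[C:3]Br`, C7 and C3 are linked by a triple bond; C7 carries a methyl group and C3 carries bromine. The drawn product holds N6, C2, C3, C7 and C5 in one ring of five atoms, with bromine still on C3 and the methyl group still on C7.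

Two bonds form: C5-C7 joins the carbon bearing the aryl group to the alkyne carbon bearing the methyl group, and C2-C3 joins the methylene end to the alkyne carbon bearing bromine. C5-N6 drops to a single bond. C7-C3 is drawn as a double bond in the product, and the formal charges on N6 and C2 are gone.

What follows is electronic energy at B3LYP-D3(BJ)/def2-SVP in the gas phase, with each barrier counted from the complex of the two partners, wherever nothing else is named. For the bonds, the bond orders are of Wiberg's kind, in the IAO basis and the charges are IAO charges.

The atoms to watch along the path are the two pairs C5 with C7 and C2 with C3. 1% into the stretch of the path in which the bonds change, the electronic energy at B3LYP-D3(BJ)/def2-SVP in the gas phase stands at 4.4 kcal/mol above the complex of the two partners; C5-C7 is 2.90 Å long (bond order 0.05), C2-C3 is 2.77 Å long (0.06).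

Where along the path does the transition state lie? The transition state comes at 23% of the stretch of the path in which the bonds change. How far have the bond changes come there? Judged by how far the bond changes have come at the transition state, 18% on average (under 40% early, over 60% late), the transition state is early; the per cent of the stretch says where it lies on the way, which is another measure.

How high is the barrier at that transition state? The calculation gives a 6.8 kcal/mol barrier above the complex of the two partners, in electronic energy at B3LYP-D3(BJ)/def2-SVP in the gas phase. Beside it stands an 8.1 kcal/mol barrier above the complex of the two partners, in electronic energy at ωB97M-V/def2-TZVP//B3LYP-D3(BJ)/def2-SVP in the gas phase. The path has a single stage.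

What lengths do C5-C7 and C2-C3 reach towards the close of the stretch? 99% into the stretch of the path in which the bonds change, the electronic energy at B3LYP-D3(BJ)/def2-SVP in the gas phase stands at 56.9 kcal/mol below the complex of the two partners; C5-C7 is 1.66 Å long (bond order 0.89), C2-C3 is 1.53 Å long (0.99).

The path goes on beyond the point at 99% of that stretch: the energy there is still 23.5 kcal/mol above the minimum at the product end of the path. The step has a reaction energy that comes to -80.4 kcal/mol between the minima at the two ends of the path, in electronic energy at B3LYP-D3(BJ)/def2-SVP in the gas phase.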